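`CCC[CH2:6][C:8]Cl`

Let us start with what stands on the board. The carbon C8 carries a chlorine atom and has C6 as its one other neighbour, so it holds two bonds in all. Next door, C6 carries a propyl chain and two hydrogens, and one of those hydrogens is H6. These are all the groups we have around the reacting atoms. Here is the whole change as we draw it: `CCC[CH2:6][C:8]Cl>>CCC/[CH:6]=[CH:8]/Cl`. On the right, the former H6 sits on C8 beside the chlorine, and C6 keeps the propyl chain and its remaining hydrogen.

The step drawn here, read from left to right, is a 1,2-shift of hydrogen in a singlet carbene.

Reading the two sides against each other, we see that H6-C8 forms and H6-C6 breaks. C6-C8 gains double-bond character.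

Now let us put our questions on the board. How high is the barrier of this saddle point? From which point on the energy scale do we count it? What happens to the number when we hold the geometries still and change the level? And where does the step lead?

We need a convention for the energies, so let us agree on one: barriers are counted from the reactant at its lowest located minimum; unless something else is named they are given in electronic energy, in the gas phase, at ωB97M-V/def2-TZVP//B3LYP-D3(BJ)/def2-SVP. With that settled, the calculation gives this saddle point an 8.4 kcal/mol barrier in electronic energy above the reactant at its lowest located minimum at ωB97M-V/def2-TZVP//B3LYP-D3(BJ)/def2-SVP in the gas phase.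

Next we look at the starting point of the count. The path has a minimum at its reactant end, and that minimum is a starting point of its own. Taken from that end of the path, the saddle point carries an 8.6 kcal/mol barrier in electronic energy above the minimum at the reactant end of the path at ωB97M-V/def2-TZVP//B3LYP-D3(BJ)/def2-SVP in the gas phase.

Let us leave the structures as they are and turn to the level of theory. Side by side, the barrier in electronic energy above the reactant at its lowest located minimum in the gas phase, always with the saddle point and the minima on both sides as optimised at B3LYP-D3(BJ)/def2-SVP, comes to 9.8 kcal/mol at B3LYP-D3(BJ)/def2-SVP, 10.6 kcal/mol at B3LYP-D3(BJ)/6-31G(d), 7.8 kcal/mol at PBE0-D3(BJ)/def2-SVP, 7.4 kcal/mol at PBE0-D3(BJ)/def2-TZVP and 8.4 kcal/mol at ωB97M-V/def2-TZVP.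

We can also set each of these against the level that produced the geometries, one at a time. Changing only the basis set within the same functional, we find that set against B3LYP-D3(BJ)/def2-SVP, B3LYP-D3(BJ)/6-31G(d)//B3LYP-D3(BJ)/def2-SVP moves the barrier, counted from the reactant at its lowest located minimum, by 0.8 kcal/mol, which counts as about the same, both in electronic energy in the gas phase. Turning to the other functional, we have this: set against B3LYP-D3(BJ)/def2-SVP, PBE0-D3(BJ)/def2-SVP//B3LYP-D3(BJ)/def2-SVP lowers the barrier, counted from the reactant at its lowest located minimum, by 2.0 kcal/mol, both in electronic energy in the gas phase. With its own larger basis set, the picture is this: set against B3LYP-D3(BJ)/def2-SVP, PBE0-D3(BJ)/def2-TZVP//B3LYP-D3(BJ)/def2-SVP lowers the barrier, counted from the reactant at its lowest located minimum, by 2.4 kcal/mol, both in electronic energy in the gas phase.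

That leaves the last question on the board, the far end of the path.

The step ends with a reaction energy in electronic energy between the minima at the two ends of the path at B3LYP-D3(BJ)/def2-SVP in the gas phase that comes to -61.3 kcal/mol.

The path closes on a reaction energy in electronic energy between the minima at the two ends of the path at ωB97M-V/def2-TZVP//B3LYP-D3(BJ)/def2-SVP in the gas phase that comes to -58.2 kcal/mol.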